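`C/[C:1]([CH:8]=[O:3])=[C:7](\N)O`

The bond to be made, C7-O3, and the three whose order changes, C7-C1, C1-C8 and C8-O3, are read from the labelled reaction `C/[C:1]([CH:8]=[O:3])=[C:7](\N)O>>C[C:1]1=[CH:8][O:3][C@:7]1(N)O`. In this step, as in every member of its class, a carbon-oxygen bond forms, a carbon-carbon single bond becomes a double bond, a carbon-carbon double bond becomes a single bond and a carbon-oxygen double bond becomes a single bond; the members are steps that start from one molecule, all from a public data set and recomputed here. Of a structure only the changing bonds, and which of them have an atom in common, decide on membership; 8 non-hydrogen atoms is the largest member's size. The reactant is one open-chain molecule. Its atom C1 carries a methyl group and the formyl carbon C8, and a drawn double bond joins it to C7. C7 carries an amino group and a hydroxyl group. C8 bears one hydrogen and is double-bonded to the oxygen O3, which has no other neighbour. The atoms C7, C1, C8 and O3 thus form an unbranched chain in which the single bond C1-C8 stands between the double bonds C7-C1 and C8-O3. C7 and O3 are the two ends of that chain. At the saddle point these reacting atoms form a ring of four atoms. C7-O3 is the new bond, C7-C1 drops to a single bond, C1-C8 rises to a double bond, and C8-O3 drops to a single bond. The product has a four-membered ring with O3 as its one oxygen member. C7 is now a drawn stereocentre bearing the amino group, the hydroxyl group, O3 and C1, while C1 and C8 are the two ring carbons of the new double bond. One level throughout, B3LYP-D3(BJ)/def2-SVP, gas phase, geometries and harmonic frequencies included; in this class one molecule passes through the saddle point; each barrier is taken from the minimum at the reactant end of the path. No vibration is ever at rest; what all of them keep at absolute zero is the zero-point energy, and its change enters the barrier. For this step the calculation gives 49.3 kcal/mol in electronic energy and 49.4 kcal/mol with zero-point energy: its correction is +0.1 kcal/mol. The class is counted over 108 steps: their median correction is -0.9 kcal/mol, and four in five of them fall between -1.6 kcal/mol and -0.3 kcal/mol; the step told here lies over that range. On a further step of the class take 0.9 kcal/mol off the electronic barrier and keep a margin of 0.7 kcal/mol: that held in at least four of five counted steps. 49.3 kcal/mol less 0.9 kcal/mol leaves 48.4 kcal/mol; computed: 49.4 kcal/mol; the gap, 1.0 kcal/mol, lies outside the margin.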